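`C1C[N+:8]([O-:5])=[CH:1]C1.c1coc([C:3]#[CH:6])n1>>c1coc([C:3]2=[CH:6][C@H:1]3CCC[N:8]3[O:5]2)n1`

`C1C[N+:8]([O-:5])=[CH:1]C1.COC(=O)C[C:3]#[CH:6]>>COC(=O)C[C:3]1=[CH:6][C@@H:1]2CCC[N:8]2[O:5]1`

The pair shown is made of two reactions of a single class: from left to right as drawn, a 1,3-dipolar cycloaddition of a nitrone to an alkyne each time.

Both reactions have the same nitrone on the left-hand side: a five-membered ring in which N8 carries a positive formal charge, a double bond to C1 and a single bond to O5, the oxygen with the negative formal charge. Beside it stands a terminal alkyne, with a triple bond between C3 and C6 and a hydrogen on C6. Each right-hand side is one fused bicyclic molecule, in which a new five-membered ring of O5, N8, C1, C6 and C3 shares the C1-N8 bond with the nitrone's ring. Two bonds form, C1-C6 and O5-C3, and no bond breaks. C1-N8 drops to a single bond, C6-C3 is a double bond on the right-hand side, and the formal charges on N8 and O5 are gone. The one changed group stands on C3, an atom whose bonds change, on both sides of each reaction. In the oxazol-2-yl member, C3 is bonded directly to the oxazole ring, at the ring carbon between its oxygen and nitrogen. In the (methoxycarbonyl)methyl member, C3 is bonded to a methylene carbon that carries the ester group.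

Lower means more negative or less positive, and a lower member is named only where the two differ by more than 1.0 kcal/mol; the structures of reactants and products were optimised once, in the gas phase, and both media use them; the four reaction energies are electronic energies, computed at B3LYP-D3(BJ)/def2-SVP; a reaction energy is, for both members, the difference between the separate, relaxed molecules of the two sides, left-hand side subtracted from right-hand side.

In the gas phase the oxazol-2-yl member shows a reaction energy of -51.1 kcal/mol, the (methoxycarbonyl)methyl member one of -53.1 kcal/mol, so that the (methoxycarbonyl)methyl member lies 2.0 kcal/mol lower.

For the reaction energy in a conductor-like polarizable continuum model of acetonitrile the calculation returns -45.7 kcal/mol for the oxazol-2-yl member and -46.7 kcal/mol for the (methoxycarbonyl)methyl member: too close to call, the difference being 1.0 kcal/mol.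

Run the (methoxycarbonyl)methyl member's reaction forwards and the oxazol-2-yl member's backwards, on paper: the energy of that exchange is the (methoxycarbonyl)methyl member's reaction energy less the oxazol-2-yl member's.

The step from the gas phase to the conductor-like model of acetonitrile changes the reaction energy of the oxazol-2-yl member by +5.4 kcal/mol and that of the (methoxycarbonyl)methyl member by +6.4 kcal/mol; the difference reads -2.0 kcal/mol in the gas phase and -1.0 kcal/mol in the conductor-like model of acetonitrile and so changes by 1.0 kcal/mol.

From 307 reactions of this class 301 pairs were formed and counted: this change of medium shifts a reaction energy by 5.4 kcal/mol and the difference within a pair by 0.4 kcal/mol, median sizes; in eight pairs out of ten the difference changes by at most 1.0 kcal/mol; ranking is possible in the gas phase for 193 pairs: in the conductor-like model of acetonitrile the ranking comes out the same in 174, opposite in none, too close to call in 19; this pair is part of that count.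

If a further pair from the class is to be judged, carry the difference in the gas phase over unchanged; eight times out of ten the difference in the conductor-like model of acetonitrile lies within 1.0 kcal/mol of that; the lower member stays the lower in 174 of 193 pairs that can be ranked; for a single reaction energy the median shift is 5.4 kcal/mol, two times the difference's 0.4 kcal/mol or more; whether the continuum model is right in itself, these counts do not say.

In this pair the difference changes by 1.0 kcal/mol, within the rule's 1.0 kcal/mol; the ranking that can be given in the gas phase, with the (methoxycarbonyl)methyl member lower, is too close to call in the conductor-like model of acetonitrile.

How often such an estimate holds was counted on some computed cases of the class; for further cases it may hold less often.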